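Every bond stays in place across the step, and the start and the end are drawn alike: `c1c(cc(-c2nc(N)[c:2]([C:8]#N)[c:5]([cH:6]2)-[c:3]2[c:1](ccc[cH:7]2)[Br:4])cc1)NS(=O)(C)=O`. The moving part is the bond C3-C5, which joins a bromophenyl ring to a pyridine ring. The pyridine also carries an amino group on the carbon next to C2, and a phenyl ring bearing a methanesulfonamide group sits on the carbon next to C6. The step is a rotation about the bond between two aromatic rings, by way of the flat form. Around C3-C5, C2 bears a cyano group, C6 bears a hydrogen, C1 bears a bromine and C7 bears a hydrogen. OrbMol v2 (a neural network potential) provided the structures and energies.

The forecaster began with the groups beside the moving bond and, finding only one ortho substituent on each ring, judged that the rings were not locked. At the outset the bromine and the cyano group could not both rest near the plane, and weak conjugation offered little pull toward flatness, so the rings were pictured as well twisted, though short of fully perpendicular. The forecaster then followed the flat form on the computed path, where bromine passed H6 and H7 passed the cyano group, and the bromine and the cyano group did not meet directly. The cost was therefore traced to separate contacts, with bromine against H6 the larger, relieved by splayed bond angles and a bent C3-C5 bond. The contact of H7 with the cyano carbon was judged milder, although it stopped the molecule from simply leaning to one side. The amino group buttressing the cyano group was thought to add little, and regained conjugation in the flat form was thought to offset a small part of the strain.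

At the top C1 faces C6 and C7 faces C2. The angle between the two ring planes moves from about 65° through 2° at the top to about 65°, and the guess of 70° for the twist at the start was about 5° too wide. At the top the torsion angle C1-C3-C5-C2 comes to -178°. The potential mimics ωB97M-V in def2-TZVPD. At the top, where C1 meets C6, Br4···H6 is down to 2.29 Å, and where C7 passes C2, H7···C8 closes to 2.02 Å at the top. C3-C5 measures 1.51 Å at the top, against 1.48 Å at the outset and 1.49 Å at the finish. The angle C7-C3-C5 runs from 119° through 118° at the top to 119°.

Counting starts at the starting minimum, with gas-phase electronic energy. The path from start to end crosses a 12.9 kcal/mol barrier. The path started from one starting conformer. The guess for the barrier, 10.0 kcal/mol, came out 2.9 kcal/mol too low. The end minus the start comes to 0.1 kcal/mol, and the two count as level. Only this passage was computed, not the one that brings C1 past C2.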